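On seeing the two structures, the forecaster thought of a four-centre exchange that would have to pass through a small cyclic arrangement of the reacting atoms. The reaction as drawn is `N[CH:2]=[O:1].C=[CH:9][NH2:3]>>C=[CH:9][O:1][CH:2](N)[NH2:3]`. Read off the structures, the amino nitrogen N3 moves from the vinyl carbon C9 to the carbonyl carbon C2, and the carbonyl oxygen O1 takes its place on C9. In bond terms, C2-N3 forms, O1-C9 forms, and N3-C9 breaks. The terminal double bond of the vinyl group is drawn unchanged on both sides of the arrow. For naming, partner A is `N[CH:2]=[O:1]`, which bears O1 and C2, and partner B is `C=[CH:9][NH2:3]`, which bears N3 and C9.

The forecaster reasoned that the nucleophilic push of N3 toward C2 would be weak, since the amide carbon should be deactivated by its own amino substituent. It reasoned that attack of O1 on C9 would be harder still, because a vinyl carbon bearing nitrogen should not accept an oxygen readily. The forecaster argued that substitution at a trigonal carbon would demand heavy distortion. The forecaster assumed that neither partner could offer a relay to ease the four-centre geometry, and it expected a very high barrier on that account. On the position of the transition state, the forecaster judged that bond making and bond breaking would be tightly coupled and that the bond count would be roughly balanced, so the saddle point should lie near the middle of the path. For the lengths, the forecaster pictured the nitrogen being pulled toward the carbonyl carbon before the vinyl carbon would let go, so the forming bond to C2 should be shorter than the breaking bond to C9.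

The optimised saddle point does have the reacting atoms in a ring of four atoms, C2, O1, C9 and N3. The geometry comes before any energy. For the new bond to nitrogen, the optimised structure has C2-N3 measuring 1.52 Å at the transition state, against C2-N3 measuring 1.44 Å at the product end of the path. On this length, the blind forecast of 1.80 Å for C2-N3 at the transition state came out 0.28 Å too long. The bond that nitrogen gives up is found as N3-C9 measuring 1.69 Å, starting from N3-C9 measuring 1.38 Å at the reactant end of the path. The blind forecast of 1.95 Å for N3-C9 at the transition state came out 0.26 Å too long. The new bond to oxygen appears in the same structure as O1-C9 measuring 1.71 Å.

How far each bond has changed is a matter of bond orders, and here by bond order is meant the Wiberg bond order in the IAO basis, by charge the IAO charge, at B3LYP-D3(BJ)/def2-SVP. In these terms C2-N3 has covered 84% of the way to its product bond order at the transition state. For the other two bonds, O1-C9 has covered 53% of the way to its product bond order, and N3-C9 has covered 44% of the way to its product bond order. The carbonyl bond of partner A is part of the same event, and the saddle point shows C2-O1 with a bond order of 1.07. As a summary figure, on average the three forming and breaking bonds stand at 60% of their change in bond order. As to where the saddle point lies, the blind forecast that the transition state would be central does not hold: this is a late transition state.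

The energies need a convention: what follows is electronic energy at M06-2X/def2-TZVP on geometries from B3LYP-D3(BJ)/def2-SVP in the gas phase wherever nothing else is named, with each barrier counted from the complex of the two partners. A decomposition is available from the separated molecules, in which the 41.1 kcal/mol of electronic energy to distort partner A, the 44.2 kcal/mol of electronic energy to distort partner B and the electronic interaction energy of -21.0 kcal/mol between them add up to the barrier of 64.3 kcal/mol in electronic energy above the separated molecules at B3LYP-D3(BJ)/def2-SVP in the gas phase. The two ends of the path are separated by a reaction energy of 9.2 kcal/mol in electronic energy between the minima at the two ends of the path at M06-2X/def2-TZVP//B3LYP-D3(BJ)/def2-SVP in the gas phase. The climb itself comes out as a 69.0 kcal/mol barrier in electronic energy above the complex of the two partners at M06-2X/def2-TZVP//B3LYP-D3(BJ)/def2-SVP in the gas phase. Regarding the height, the blind forecast of 57.0 kcal/mol for the barrier in electronic energy above the complex of the two partners at M06-2X/def2-TZVP//B3LYP-D3(BJ)/def2-SVP in the gas phase came out 12.0 kcal/mol too low.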